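`O=c1o[cH:9][cH:2][cH:5][cH:4]1.C[C:3](C=O)=[CH2:8]`

Which bonds change in this reaction, and in what sequence?

Let us take it slowly, starting with what has to be made and broken: two new bonds have to be made, C4-C3 and C9-C8, in the reaction `O=c1o[cH:9][cH:2][cH:5][cH:4]1.C[C:3](C=O)=[CH2:8]>>C[C@@:3]1(C=O)[C@H:4]2C(=O)O[C@H:9]([CH:2]=[CH:5]2)[CH2:8]1`. As drawn, no bond breaks outright. As drawn, from left to right, this step is a Diels-Alder reaction of a 2-pyrone with an alkene.

Now read the structures with me. One partner, `O=c1[cH:4][cH:5][cH:2][cH:9]o1`, is a six-membered ring with one ring oxygen and a carbonyl group. Walk round it from that oxygen and you meet C9, C2, C5 and C4, and C4 is bonded to the carbonyl carbon. The other partner, `[CH2:8]=[C:3](C)C=O`, has its double bond between C3 and C8: C8 is a methylene end, and C3 carries a methyl group and a carbonyl group that stays out of the bond changes. In the product, `C[C@:3]1(C=O)[CH2:8][C@H:9]2[CH:2]=[CH:5][C@@H:4]1C(=O)O2`, C3 is bonded to C4 and to C8, and C8 is bonded to C9, so C8 bridges the two ring positions through C3. The drawing also tells you what happens to the other bonds. C3-C8 drops to a single bond. C2-C9 and C4-C5 each drop to a single bond. C5-C2 rises to a double bond. The transition state here is s-cis: the non-reacting carbonyl group on C3 has its oxygen on the same side of its bond to C3 as the double bond C3-C8.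

Before we walk the path, two conventions. For everything below, here the level is B3LYP-D3(BJ)/def2-SVP in the gas phase, energies are told in electronic energy and a barrier is measured from the complex of the two partners, save where something else is named. Also, bond orders are Wiberg bond orders in the IAO basis.

Where on the path does the transition state lie? The transition state is reached at 34% of the stretch of the path in which the bonds change. Look at the atom pairs C4, C3 and C9, C8 there: at 34% of the stretch of the path in which the bonds change, the electronic energy at B3LYP-D3(BJ)/def2-SVP in the gas phase is 18.0 kcal/mol above the complex of the two partners, with C4-C3 at 2.71 Å (bond order 0.18), C9-C8 at 1.94 Å (0.52). For the climb to this saddle point the calculation has a barrier that comes to 18.0 kcal/mol above the complex of the two partners, in electronic energy at B3LYP-D3(BJ)/def2-SVP in the gas phase. Beside it stands a barrier that comes to 21.8 kcal/mol above the complex of the two partners, in electronic energy at ωB97M-V/def2-TZVP//B3LYP-D3(BJ)/def2-SVP in the gas phase.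

How far have the two forming bonds come at that saddle point? The two forming bonds have made 36% of their change in bond order at the transition state, on average: by that measure (under 40% early, over 60% late) it is early; where it lies on the way, in per cent of the stretch, is another measure.

Do C4-C3 and C9-C8 change together, or one after the other? Along the path C9-C8 changes before C4-C3. Here are the two marks on the path: C9-C8 reaches half of its change at 33% of the stretch of the path in which the bonds change, and C4-C3 reaches half of its change at 64% of that stretch. Along the path the bonds change in one stage.

Now look at C4 and C3 once again: at 75% of the stretch of the path in which the bonds change, the electronic energy at B3LYP-D3(BJ)/def2-SVP in the gas phase is 4.4 kcal/mol above the complex of the two partners, with C4-C3 at 2.13 Å (bond order 0.58), C9-C8 at 1.57 Å (0.93). At 75% of that stretch the path is not yet at its end: the energy there lies 20.6 kcal/mol above the minimum at the product end of the path. For the whole step the calculation gives a reaction energy of -16.2 kcal/mol between the minima at the two ends of the path, in electronic energy at B3LYP-D3(BJ)/def2-SVP in the gas phase. On the same geometries the more reliable ωB97M-V/def2-TZVP gives this step a reaction energy of -23.9 kcal/mol.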